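`CO[C+]([CH:7]=[CH2:8])[C:6](C)=[CH2:2]`

Exam question: at what C8-C2 distance does this cation close its ring, and what does the closure cost?

The step as drawn is `CO[C+]([CH:7]=[CH2:8])[C:6](C)=[CH2:2]>>COC1=[C:6](C)[CH2:2][CH2:8][CH+:7]1`. As drawn, from left to right, this step is a 4 pi electrocyclic ring closure of a pentadienyl cation.

Start with the structures. The cationic carbon of the reactant carries a methoxy group and two carbon chains: a vinyl group ending in the methylene C8, and a chain through C6, which bears a methyl group and ends in the methylene C2. One new bond forms, C8-C2, between the two methylene ends. The product holds a ring of five carbon atoms. C8-C7 drops to a single bond, and C6-C2 drops to a single bond. In the product a double bond joins C6 to the methoxy-bearing carbon, and the formal charge stands on C7.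

How long is the new bond at the saddle point? The optimised structure has C8-C2 at 2.16 Å at the transition state, and the product has C8-C2 at 1.53 Å at the product end of the path.

How much of that bond exists at this point? For the bonding, the charges are IAO charges and the bond orders are of Wiberg's kind, in the IAO basis, at B3LYP-D3(BJ)/def2-SVP. C8-C2 has covered 39% of the way to its product bond order at the transition state, with a C8-C2 bond order of 0.41. And the two bonds drawn double in the reactant? The saddle point has a C8-C7 bond order of 1.45 at the transition state and a C6-C2 bond order of 1.45.

Where does this point lie between the two ends? The transition state is early, and along the path the bonds change in one stage.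

Now the cost. Unless something else is named, an energy here is an electronic energy at ωB97X-D/def2-SVP on geometries from B3LYP-D3(BJ)/def2-SVP in the gas phase, and a barrier is counted from the reactant at its lowest located minimum. The calculation gives a barrier of 15.6 kcal/mol in electronic energy above the reactant at its lowest located minimum at ωB97X-D/def2-SVP//B3LYP-D3(BJ)/def2-SVP in the gas phase.

What does a polar continuum do to this climb? Going from the gas phase to the SMD (solvation model based on density) continuum model of acetonitrile at B3LYP-D3(BJ)/def2-SVP, in electronic energy, lowers the barrier, counted from the reactant at its lowest located minimum, by 1.5 kcal/mol, while going from the gas phase to a conductor-like polarizable continuum model of acetonitrile at B3LYP-D3(BJ)/def2-SVP, in electronic energy, moves the barrier, counted from the reactant at its lowest located minimum, by 0.7 kcal/mol, which counts as about the same.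

Where does the step end? The closure ends with a -16.4 kcal/mol reaction energy in electronic energy between the separate, relaxed molecules of the two sides at ωB97X-D/def2-SVP//B3LYP-D3(BJ)/def2-SVP in the gas phase.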